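In `N(C[CH:9]=[CH2:1])(C(=O)C#Cc1ccccc1)c1c(C(N)=O)cc(Br)c[c:3]1>>C(N1C[C@H:9]([c:3]2c1c(C(N)=O)cc(Br)c2)[CH2:1])(C#Cc1ccccc1)=O` the bond to be made is C9-C3; no bond is broken outright, and C1-C9 turns into a single bond. C3 is a ring carbon with an open valence, bonded to the ring carbon that bears the nitrogen. C9 is the inner alkene carbon of the allyl group, and C1 is its terminal methylene carbon. The other neighbour of the nitrogen-bearing ring carbon carries the carboxamide group, and bromine stands two ring bonds from C3. The same nitrogen also carries an acyl group with a carbon-carbon triple bond and a phenyl ring, and that triple bond is unchanged in the product. C9 and C3 are linked through a methylene carbon, the nitrogen and a ring carbon, so the new bond closes a ring. As drawn, the step is a closure of a five-membered ring by an aryl radical onto an allyl group. In the product, the open valence sits on C1, a methylene carbon outside the new ring. How close do C9 and C3 stand at the transition state, and how far has C1-C9 stretched there? The calculation returns a C9-C3 distance of 2.32 Å at the saddle, alongside a C1-C9 distance of 1.34 Å at the saddle. Beside these stand a C1-C9 distance of 1.32 Å in the path's first minimum and a C1-C9 distance of 1.48 Å at the path's end. The new ring bond appears as a C9-C3 distance of 1.52 Å at the product end. How high is the barrier to this closure, and what energy separates the two sides? For the energies, barriers start from the path's first minimum, in gas-phase free energy (298 K and 1 atm, Grimme's treatment of low modes). Energies and coordinates were computed with the neural network potential OrbMol v2. The closure has a barrier that comes to 2.7 kcal/mol. Its balance is a reaction energy that comes to -33.7 kcal/mol from the first minimum to the last. One initial conformer lies behind the barrier. The potential aims to copy ωB97M-V/def2-TZVPD.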